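`N#C[C:11]1=[C:2](C#N)[C@:3]2(c3ccc(F)cc3)[CH:5]=[CH:10][C@H:8]1[CH2:9][CH2:4]2`

Notes to self on one position: the group on C3. Tried there are 4-fluorophenyl, 1,3-dioxolan-2-yl, 3,5-difluorophenyl, 3-pyridyl, acetoxymethyl, 4-bromophenyl, phenyl, 3-furyl, 4-pyridyl, pentafluorophenyl and 4-chlorophenyl, eleven groups on one frame. The rest of the drawn molecule is the same in every member.

Template, the 4-fluorophenyl member: `N#C[C:11]1=[C:2](C#N)[C@:3]2(c3ccc(F)cc3)[CH:5]=[CH:10][C@H:8]1[CH2:9][CH2:4]2>>N#C[c:11]1[c:2](C#N)[c:3](-c2ccc(F)cc2)[cH:5][cH:10][cH:8]1.[CH2:9]=[CH2:4]`. Reading the labels, C3 and C8 are the two bridgeheads. Three links run between them: C2 and C11, each with a cyano group and joined by a double bond; C5 and C10, each with a hydrogen and joined by a double bond; and C4 and C9, two methylene carbons. C3 carries the varied group, C8 a hydrogen.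

In the reaction C3-C4 breaks and C8-C9 breaks, C9-C4 rises to a double bond, and the two-carbon unit leaves as ethene, `[CH2:9]=[CH2:4]`. The other product, `N#C[c:11]1[cH:8][cH:10][cH:5][c:3](-c2ccc(F)cc2)[c:2]1C#N`, is a benzene ring carrying both cyano groups and the varied group, with C3 bonded to the cyano-bearing C2. The varied group sits on C3, one end of the breaking C3-C4; C8, the matching end of the breaking C8-C9, bears a hydrogen.

One labelling catch: the acetoxymethyl member, `CC(=O)OC[C@:3]12[CH:2]=[CH:11][C@H:8]([CH2:9][CH2:4]1)[C:10](C#N)=[C:5]2C#N>>CC(=O)OC[c:3]1[cH:2][cH:11][cH:8][c:10](C#N)[c:5]1C#N.[CH2:9]=[CH2:4]`, numbers the links in its own way. There C2 and C11 are the hydrogen-bearing pair, and C5 and C10 the cyano-bearing pair. C3, C8, C4 and C9 mean the same in all eleven.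

Sorting by the atom that joins the group to C3. In nine members that atom is a carbon of an unsaturated ring: phenyl with its halogen-bearing forms 4-fluorophenyl, 4-chlorophenyl, 4-bromophenyl, 3,5-difluorophenyl and pentafluorophenyl; 3-pyridyl and 4-pyridyl, with a nitrogen in the ring; and 3-furyl, with an oxygen in a ring of five atoms. In the other two that atom is a saturated carbon: the methylene of acetoxymethyl, and in 1,3-dioxolan-2-yl the ring carbon between two oxygens.

Open questions: how high is the climb for each member, and which other quantity changes along with it from member to member?

Barriers now. Barriers are counted from the reactant at its lowest located minimum; unless something else is named they are given in electronic energy, in the gas phase, at ωB97M-V/def2-TZVP//B3LYP-D3(BJ)/def2-SVP. In the calculation, the barrier in electronic energy above the reactant at its lowest located minimum at ωB97M-V/def2-TZVP//B3LYP-D3(BJ)/def2-SVP in the gas phase for the 1,3-dioxolan-2-yl member, 37.7 kcal/mol, is higher than that for the 4-fluorophenyl member, 35.0 kcal/mol. Turning to the next pair, the barrier in electronic energy above the reactant at its lowest located minimum at ωB97M-V/def2-TZVP//B3LYP-D3(BJ)/def2-SVP in the gas phase for the 3,5-difluorophenyl member, 36.7 kcal/mol, is higher than that for the 3-pyridyl member, 34.9 kcal/mol. Setting acetoxymethyl beside a halogen-bearing ring, the barrier in electronic energy above the reactant at its lowest located minimum at ωB97M-V/def2-TZVP//B3LYP-D3(BJ)/def2-SVP in the gas phase for the 4-bromophenyl member, 35.1 kcal/mol, is lower than that for the acetoxymethyl member, 37.0 kcal/mol. The computed pair of phenyl and 3-furyl: the barrier in electronic energy above the reactant at its lowest located minimum at ωB97M-V/def2-TZVP//B3LYP-D3(BJ)/def2-SVP in the gas phase for the phenyl member, 35.0 kcal/mol, and that for the 3-furyl member, 34.8 kcal/mol, are about the same. The second nitrogen ring comes with a barrier for the 4-pyridyl member of 35.3 kcal/mol in electronic energy above the reactant at its lowest located minimum at ωB97M-V/def2-TZVP//B3LYP-D3(BJ)/def2-SVP in the gas phase. For one more pair, the barrier in electronic energy above the reactant at its lowest located minimum at ωB97M-V/def2-TZVP//B3LYP-D3(BJ)/def2-SVP in the gas phase for the 4-chlorophenyl member, 35.0 kcal/mol, is lower than that for the pentafluorophenyl member, 36.2 kcal/mol. Across all eleven the calculation finds a range of 2.9 kcal/mol between the lowest and the highest value of the barrier in electronic energy above the reactant at its lowest located minimum at ωB97M-V/def2-TZVP//B3LYP-D3(BJ)/def2-SVP in the gas phase in the series.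

Now one quantity at a time, beginning with the energy of the whole change to ethene and the benzene ring. In rising order of the reaction energy in electronic energy between the separate, relaxed molecules of the two sides at ωB97M-V/def2-TZVP//B3LYP-D3(BJ)/def2-SVP in the gas phase: the pentafluorophenyl member, 2.9 kcal/mol, and the 3-pyridyl member, 3.0 kcal/mol, and the 4-fluorophenyl member, 3.1 kcal/mol, and the phenyl member, 3.1 kcal/mol, and the 4-chlorophenyl member, 3.2 kcal/mol, and the 4-bromophenyl member, 3.3 kcal/mol, and the 3-furyl member, 3.5 kcal/mol, and the 4-pyridyl member, 3.7 kcal/mol, and the 3,5-difluorophenyl member, 3.9 kcal/mol, about the same; the acetoxymethyl member, 5.9 kcal/mol; the 1,3-dioxolan-2-yl member, 8.3 kcal/mol.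

Does the reaction energy go along with the barrier here?

Among the eleven members, in every pair that differs in both, the lower barrier in electronic energy above the reactant at its lowest located minimum at ωB97M-V/def2-TZVP//B3LYP-D3(BJ)/def2-SVP in the gas phase goes with the lower reaction energy between the separate, relaxed molecules of the two sides; in thirteen further pairs the barrier differs though the reaction energy does not.

Now the length of C8-C9 at the transition state. In rising order of the length of C8-C9 at the transition state: the pentafluorophenyl member, 1.99 Å, and the 3,5-difluorophenyl member, 2.01 Å, and the 3-furyl member, 2.01 Å, and the 4-chlorophenyl member, 2.01 Å, and the 3-pyridyl member, 2.02 Å, and the 4-bromophenyl member, 2.02 Å, and the 4-fluorophenyl member, 2.02 Å, and the 4-pyridyl member, 2.02 Å, and the phenyl member, 2.02 Å, about the same; the acetoxymethyl member, 2.09 Å, and the 1,3-dioxolan-2-yl member, 2.11 Å, about the same.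

Does this distance go along with the barrier?

Among the eleven members, in every pair that differs in both, the lower barrier in electronic energy above the reactant at its lowest located minimum at ωB97M-V/def2-TZVP//B3LYP-D3(BJ)/def2-SVP in the gas phase goes with the shorter C8-C9 distance at the transition state; in thirteen further pairs the barrier differs though that distance does not.

Now C3-C4, the other bond that breaks. In rising order of the length of C3-C4 at the transition state: the 1,3-dioxolan-2-yl member, 2.13 Å, and the acetoxymethyl member, 2.14 Å, about the same; the 3,5-difluorophenyl member, 2.19 Å, and the 3-furyl member, 2.19 Å, and the 3-pyridyl member, 2.19 Å, and the 4-bromophenyl member, 2.19 Å, and the 4-chlorophenyl member, 2.19 Å, and the 4-fluorophenyl member, 2.19 Å, and the 4-pyridyl member, 2.19 Å, and the phenyl member, 2.19 Å, about the same; the pentafluorophenyl member, 2.24 Å.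

Does this distance go along with the barrier too?

Among the eleven members, in fifteen of the twenty-one pairs that differ in both, the lower barrier in electronic energy above the reactant at its lowest located minimum at ωB97M-V/def2-TZVP//B3LYP-D3(BJ)/def2-SVP in the gas phase goes with the longer C3-C4 distance at the transition state, in the other six with the shorter: the two do not go one way together; in seven further pairs the barrier differs though that distance does not.

One more question: how evenly do the two breaking bonds change? The bond orders are of Wiberg's kind, in the IAO basis, at B3LYP-D3(BJ)/def2-SVP. In rising order of the synchronicity at the transition state: the 3-furyl member, 0.90, and the pentafluorophenyl member, 0.90, and the 3,5-difluorophenyl member, 0.91, and the 4-bromophenyl member, 0.91, and the 4-chlorophenyl member, 0.91, and the 4-fluorophenyl member, 0.91, and the phenyl member, 0.91, and the 3-pyridyl member, 0.92, and the 4-pyridyl member, 0.92, about the same; the acetoxymethyl member, 0.98, and the 1,3-dioxolan-2-yl member, 0.99, about the same.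

Now the two members with a saturated carbon on C3, one at a time. For acetoxymethyl, C3-C4 and C8-C9 are about equally far along at the transition state of the acetoxymethyl member. The two breaking bonds have made 52% of their change in bond order on average at the transition state of the acetoxymethyl member. For 1,3-dioxolan-2-yl, C3-C4 and C8-C9 are about equally far along at the transition state of the 1,3-dioxolan-2-yl member. The two breaking bonds have made 53% of their change in bond order on average at the transition state of the 1,3-dioxolan-2-yl member.

Where on the path does the saddle point stand? The transition state is central in all eleven members.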